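Take the reaction as drawn: `CO/[CH:4]=[CH:3]/[CH:9]=[CH2:2].C[C:5](C1CC1)=[S:7]>>CO[C@H:4]1[CH:3]=[CH:9][CH2:2][C@@:5](C)(C2CC2)[S:7]1`. The step drawn here, read from left to right, is a hetero-Diels-Alder reaction of a diene with a thiocarbonyl compound. What sits on the reacting atoms? The diene, `[CH2:2]=[CH:9]/[CH:3]=[CH:4]/OC`, is a four-carbon chain running C4, C3, C9, C2: C4 carries a methoxy group and one hydrogen, and C2 is a methylene end. The partner, `C[C:5](=[S:7])C1CC1`, is the thiocarbonyl compound: C5 is double-bonded to S7 and carries a methyl group and a cyclopropyl group. Which bonds form? Two bonds form: C2-C5 joins the methylene end to the thiocarbonyl carbon, and C4-S7 joins the methoxy-bearing carbon to sulfur. And what happens inside the chain? C3-C4 drops to a single bond, C2-C9 drops to a single bond, and C9-C3 rises to a double bond. On the partner, C5-S7 drops to a single bond. What do you find new in the product, `CO[C@H:4]1[CH:3]=[CH:9][CH2:2][C@@:5](C)(C2CC2)[S:7]1`? You find a six-membered ring containing one sulfur, where C4 now bears sulfur and the methoxy group, and C5 bears sulfur, C2, the methyl group and the cyclopropyl group.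

Counted from the separated molecules: electronic energies, gas phase, geometries from B3LYP-D3(BJ)/def2-SVP throughout. -11.7 kcal/mol: by so much this step's barrier moves from B3LYP/def2-SVP, 19.0 kcal/mol, to B3LYP-D3(BJ)/def2-SVP, 7.3 kcal/mol. For that change the class's median is -12.4 kcal/mol over 148 steps computed alike; eight of ten lie between -14.7 kcal/mol and -9.6 kcal/mol; this step lies inside that span. For a next step computed alike expect the barrier at B3LYP-D3(BJ)/def2-SVP within 2.8 kcal/mol of its barrier at B3LYP/def2-SVP plus the class's median: it held in eight of ten or more of these steps. By themselves this step's two barriers differ by 11.7 kcal/mol; the class's median added gives a sum of 6.6 kcal/mol, 0.7 kcal/mol away: within the allowance. This step does not belong to the 148 steps counted.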